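`C[CH2:7][CH:8](C(O)(O)[C:5](O)=[O:3])[OH:2]`

Six atoms make up the ring in which the bonds change at the saddle point: H2, O2, C8, C7, C5 and O3. The reactant is `C[CH2:7][CH:8](C(O)(O)[C:5](O)=[O:3])[OH:2]`, and the product is `C[CH2:7][C:5](O)(C(O)(O)[CH:8]=[O:2])[OH:3]`.

What must happen to get from one to the other? In the reactant the ethyl group is held through C7 on C8, the carbon that bears the hydroxyl group O2-H2. The acid carbon C5 stands one carbon away, with O3 as its carbonyl oxygen. In the product C7 is attached to C5, and the former H2 is attached to O3. Two bonds form, C5-C7 and O3-H2. Two bonds break, C7-C8 and O2-H2. C8-O2 rises to a double bond, leaving an aldehyde at C8. C5-O3 drops to a single bond, leaving a hydroxyl group at C5. So an alkyl group and a hydrogen atom change places across the same ring, in the same step.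

At which level were the structures found? The saddle point and the minima on both sides of it were optimised at B3LYP-D3(BJ)/def2-SVP in the gas phase, and every other level is a single point on those geometries. By way of convention, energies are given in electronic energy at B3LYP-D3(BJ)/def2-SVP in the gas phase, unless something else is named, and a barrier is counted from the minimum at the reactant end of the path.

What does a change of level do to the barrier of this step? Take away the dispersion term and keep the basis set: going from B3LYP-D3(BJ)/def2-SVP to B3LYP/def2-SVP//B3LYP-D3(BJ)/def2-SVP, in electronic energy in the gas phase, raises the barrier, counted from the minimum at the reactant end of the path, by 1.2 kcal/mol.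

And with the other basis set? For one of the two levels that use it, going from B3LYP-D3(BJ)/def2-SVP to M06-2X/def2-TZVP//B3LYP-D3(BJ)/def2-SVP, in electronic energy in the gas phase, raises the barrier, counted from the minimum at the reactant end of the path, by 5.0 kcal/mol. For the remaining one, going from B3LYP-D3(BJ)/def2-SVP to ωB97M-V/def2-TZVP//B3LYP-D3(BJ)/def2-SVP, in electronic energy in the gas phase, raises the barrier, counted from the minimum at the reactant end of the path, by 5.2 kcal/mol.

How high, then, is the barrier itself at each level? In the same order of levels, on the geometries optimised at B3LYP-D3(BJ)/def2-SVP, the saddle point's and those of the minima on both sides, the barrier in electronic energy above the minimum at the reactant end of the path in the gas phase comes to 74.9 kcal/mol at B3LYP-D3(BJ)/def2-SVP, 76.1 kcal/mol at B3LYP/def2-SVP, 79.9 kcal/mol at M06-2X/def2-TZVP and 80.1 kcal/mol at ωB97M-V/def2-TZVP.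

What does the step cost between its two end points? The geometry's own level yields a 16.8 kcal/mol reaction energy in electronic energy between the minima at the two ends of the path at B3LYP-D3(BJ)/def2-SVP in the gas phase. The same question put again returns a 17.2 kcal/mol reaction energy in electronic energy between the minima at the two ends of the path at B3LYP/def2-SVP//B3LYP-D3(BJ)/def2-SVP in the gas phase. Next stands a 15.8 kcal/mol reaction energy in electronic energy between the minima at the two ends of the path at M06-2X/def2-TZVP//B3LYP-D3(BJ)/def2-SVP in the gas phase. The list closes with a 15.8 kcal/mol reaction energy in electronic energy between the minima at the two ends of the path at ωB97M-V/def2-TZVP//B3LYP-D3(BJ)/def2-SVP in the gas phase.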